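Which bonds have to be made and broken in `C[C:8]1=[C:3](c2ncco2)[O:4][C:9](=[O:7])[C:5]1=[O:1]>>C[C:8]([C:3](c1ncco1)=[O:4])=[C:5]=[O:1].[C-:9]#[O+:7]`, and what barrier does that step carry?

The step drawn here, read from left to right, is a loss of carbon monoxide from a furan-2,3-dione to an alpha-oxoketene.

Two bonds have to break, O4-C9 and C9-C5, and both of them are bonds of C9. No bond forms between atoms that were apart in the reactant; what is made here comes from bonds whose order changes.

The reactant is a five-membered ring of C8, C3, O4, C9 and C5, with O4 as its one ring oxygen. C9 carries the exocyclic oxygen O7 and C5 carries the exocyclic oxygen O1, so the ring holds two carbonyl groups on neighbouring ring atoms, joined by the bond C9-C5. C8 and C3 are linked by the ring's one carbon-carbon double bond. C8 bears a methyl group. C3 bears an oxazole ring, attached through the carbon that stands between that ring's nitrogen and oxygen, and the atoms of the oxazole ring take part in none of the bond changes.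

With O4-C9 broken, O4 stays on C3 alone, and O4-C3 rises to a double bond. C8-C3 drops to a single bond. C5-C8 rises to a double bond. C9, freed of both ring neighbours, leaves with O7 as carbon monoxide, and C9-O7 rises to a triple bond, drawn with a formal negative charge on C9 and a formal positive charge on O7.

The organic product is an open chain: C5 now bears two double bonds, to C8 and to O1, and C3 is a ketone carbon between C8 and the oxazole ring.

Counted from the reactant at its lowest located minimum; in this class one molecule passes through the saddle point; all at B3LYP-D3(BJ)/def2-SVP, geometries and harmonic frequencies too, as an ideal gas at 298.15 K and 1 atm. A Gibbs free energy of activation adds to the electronic barrier the changes in zero-point energy, thermal enthalpy and, times minus the temperature, entropy. In electronic energy 33.1 kcal/mol, in free energy 29.5 kcal/mol: this reaction's correction comes to -3.6 kcal/mol. The entropy term alone comes to -1.7 kcal/mol: a single molecule keeps its translation and nearly all its rotation on the way to the saddle point. 313 reactions of the class are counted: their median correction is -4.0 kcal/mol, and four of five run from -4.5 kcal/mol to -3.2 kcal/mol; here it lies inside that range. What to try on a further reaction of the class: take off 4.0 kcal/mol, allow a margin of 0.8 kcal/mol; at least four cases in five stayed inside that. Here: 33.1 kcal/mol less 4.0 kcal/mol leaves 29.1 kcal/mol, against 29.5 kcal/mol computed: 0.4 kcal/mol apart, inside the margin.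

How often such an estimate holds was counted on some computed cases of the class; for further cases it may hold less often.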